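At the reactant end of the path the azide `N#Cc1ccc(N=[N+]=[N-])cc1` and the alkene `C=C(C)CC#N` are two partners, each with all its bonds as drawn. With labels on the reacting atoms, the step is drawn as `N#Cc1ccc([N:1]=[N+:9]=[N-:6])cc1.C[C:8](CC#N)=[CH2:2]>>C[C@:8]1(CC#N)[N:1](c2ccc(C#N)cc2)[N:9]=[N:6][CH2:2]1`.

The step drawn here, read from left to right, is a 1,3-dipolar cycloaddition of an azide to an alkene.

The azide group stands on a benzene ring, with a cyano group on the ring carbon opposite. N1 is the nitrogen bonded to the ring, N9 the middle nitrogen with a formal positive charge, and N6 the end nitrogen with a formal negative charge. In the alkene, C2 is a methylene end, doubly bonded to C8, and C8 carries a methyl group and a cyanomethyl group. Two bonds form, N1-C8 and N6-C2. C8-C2 drops to a single bond. N1-N9 drops to a single bond. The product holds a ring of five atoms, in the order N1, N9, N6, C2, C8, and N1 keeps the benzene ring. In that ring the drawing places a double bond between N9 and N6, and the formal charges are gone. C8 now has four different neighbours: the methyl group, the cyanomethyl group, N1 and C2.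

The level is B3LYP-D3(BJ)/def2-SVP in the gas phase, the energies are given in electronic energy and a barrier is counted from the complex of the two partners, unless something else is named. By bond order is meant the Wiberg bond order in the IAO basis.

How far apart do N1 and C8 stand, and N6 and C2, near the start of the stretch in which the bonds change, and how high is the energy there? 2% into the stretch of the path in which the bonds change, the electronic energy at B3LYP-D3(BJ)/def2-SVP in the gas phase stands at 11.6 kcal/mol above the complex of the two partners; N1-C8 is 2.57 Å long (bond order 0.05), N6-C2 is 2.53 Å long (0.06).

How high is the top of the path? The climb comes out as a barrier of 21.3 kcal/mol at B3LYP-D3(BJ)/def2-SVP in the gas phase, in electronic energy, above the complex of the two partners. Beside it stands a barrier of 26.5 kcal/mol at ωB97M-V/def2-TZVP//B3LYP-D3(BJ)/def2-SVP in the gas phase, in electronic energy, above the complex of the two partners.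

Where along the stretch does the transition state lie? 43% of the stretch of the path in which the bonds change lies before the transition state.

Where does it stand when judged by the bond orders of the forming bonds? Early or late is judged here by the bond orders: on average the two forming bonds have come 36% of their way at the transition state (early under 40%, late over 60%), which makes it early; the place on the way, in per cent of the stretch, is a second measure. The path runs in one stage.

How long are N1-C8 and N6-C2 toward the close of that stretch, and what bond orders do they carry? 97% into the stretch of the path in which the bonds change, the electronic energy at B3LYP-D3(BJ)/def2-SVP in the gas phase stands at 7.3 kcal/mol below the complex of the two partners; N1-C8 is 1.65 Å long (bond order 0.84), N6-C2 is 1.49 Å long (0.98). From the point at 97% of that stretch the energy has 8.7 kcal/mol yet to fall to the minimum at the product end of the path. The step comes out with a reaction energy of -16.0 kcal/mol at B3LYP-D3(BJ)/def2-SVP in the gas phase, in electronic energy, between the minima at the two ends of the path.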